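Which bonds change, and between which atoms, in this step: `COc1cccc[n:3]1.C[C:5]1(C(F)(F)F)[O:4][O:8]1>>COc1cccc[n+:3]1[O-:4].C[C:5](C(F)(F)F)=[O:8]`?

As drawn, from left to right, this step is an oxidation of a pyridine at nitrogen to its N-oxide by a dioxirane.

Look at the reacting atoms and at what is attached to them. N3 is the ring nitrogen of the pyridine, and it has two ring carbons as neighbours. One of them carries a methoxy group, joined through its oxygen; the other carries a hydrogen. N3 itself carries no substituent and no formal charge on the left. The pyridine is a six-membered ring of five carbons and one nitrogen.

The second molecule on the left is a three-membered ring of one carbon and two oxygens. In it, C5 is bonded to both O4 and O8, and O4 and O8 are bonded to each other. C5 also carries a methyl group and a trifluoromethyl group, the latter a carbon bearing three fluorines. Neither oxygen carries anything beyond its two ring bonds.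

The right side also has two molecules. In one, N3 carries O4, with a formal plus charge on N3 and a formal minus charge on O4. The other is a neutral ketone: C5 is its carbonyl carbon, O8 is its oxygen, and the methyl and trifluoromethyl groups are its two other substituents.

Now compare the sides. N3-O4 is the new bond. O4-O8 is lost, and O4-C5 is lost as well. O4 passes from the dioxirane to N3. O8-C5 rises to a double bond.

One set of geometries, optimised at B3LYP-D3(BJ)/def2-SVP, serves both levels; electronic energies in the gas phase are used throughout; by reaction energy is meant the difference between the separate, relaxed molecules of the two sides. This step's reaction energy is -24.7 kcal/mol at B3LYP-D3(BJ)/def2-SVP and -18.4 kcal/mol at ωB97M-V/def2-TZVP; that is a shift of +6.3 kcal/mol. Over 36 counted steps of this class, shifts run from +6.2 kcal/mol to +7.7 kcal/mol in eight cases of ten, with a median of +6.8 kcal/mol; among those counted, this step lies inside that span. For a further step of this class, its reaction energy at B3LYP-D3(BJ)/def2-SVP plus 6.8 kcal/mol stands for the one at ωB97M-V/def2-TZVP, usually to within 0.9 kcal/mol (how far that span reaches from its median); such a margin covers the move from one level to the other and says nothing of the error left at the second. On this step: -24.7 kcal/mol plus 6.8 kcal/mol gives -17.9 kcal/mol, where ωB97M-V/def2-TZVP gives -18.4 kcal/mol; the two values lie 0.5 kcal/mol apart, inside the margin; if the 6.8 kcal/mol is left out, the gap comes to 6.3 kcal/mol.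

How often such an estimate holds was counted on some computed cases of the class; for further cases it may hold less often.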